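The question: for the step `COc1cccc(C(C)(C)[S@@H+:1][SiH2-:3])c1>>COc1cccc(C(C)(C)[S:1][SiH3:3])c1`, how high is the barrier at each of four levels of theory, all applied to one set of structures?

The S1-H1 bond has to break and the Si3-H1 bond has to form, in the same step. On the left of the arrow, H1 is bonded to S1. S1 carries a formal positive charge and is also bonded to Si3 and to a carbon that bears two methyl groups and a benzene ring with a methoxy group. Si3 carries a formal negative charge and two hydrogens of its own. On the right of the arrow, both formal charges are gone and the former H1 is bonded to Si3, which now carries three hydrogens. S1 and Si3 are joined as drawn on both sides, so H1 passes between two atoms that are neighbours.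

The step drawn here, read from left to right, is a shift of a hydrogen from sulfur to silicon in the Lewis adduct of a silylene with a single thiol molecule, the second half of the insertion into the S-H bond, computed in the gas phase.

The saddle point and the minima on both sides were optimised at B3LYP-D3(BJ)/def2-SVP, in the gas phase. Each other level is a single point on those structures. Three things are open. How high is the barrier at the level of the structures? What does each single point give for it? And how far does each of those values stand from the first?

Unless something else is named, barriers are counted from the reactant at its lowest located minimum and given in electronic energy, in the gas phase, at B3LYP-D3(BJ)/def2-SVP. The starting value for this hydrogen shift is a barrier of 18.2 kcal/mol at B3LYP-D3(BJ)/def2-SVP in the gas phase, in electronic energy, above the reactant at its lowest located minimum. The first single point comes out at a barrier of 21.1 kcal/mol at M06-2X/6-31G(d)//B3LYP-D3(BJ)/def2-SVP in the gas phase, in electronic energy, above the reactant at its lowest located minimum. The second gives a barrier of 19.5 kcal/mol at ωB97X-D/def2-SVP//B3LYP-D3(BJ)/def2-SVP in the gas phase, in electronic energy, above the reactant at its lowest located minimum. The third gives a barrier of 21.1 kcal/mol at ωB97M-V/def2-TZVP//B3LYP-D3(BJ)/def2-SVP in the gas phase, in electronic energy, above the reactant at its lowest located minimum.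

Now the energy of the whole step, from the charged adduct to the neutral product with H1 on silicon. The level of the structures gives a -42.2 kcal/mol reaction energy at B3LYP-D3(BJ)/def2-SVP in the gas phase, in electronic energy, between the reactant and the product, each at its lowest located minimum. The first single point gives a -45.8 kcal/mol reaction energy at M06-2X/6-31G(d)//B3LYP-D3(BJ)/def2-SVP in the gas phase, in electronic energy, between the reactant and the product, each at its lowest located minimum. The second gives a -45.2 kcal/mol reaction energy at ωB97X-D/def2-SVP//B3LYP-D3(BJ)/def2-SVP in the gas phase, in electronic energy, between the reactant and the product, each at its lowest located minimum. The third gives a -44.5 kcal/mol reaction energy at ωB97M-V/def2-TZVP//B3LYP-D3(BJ)/def2-SVP in the gas phase, in electronic energy, between the reactant and the product, each at its lowest located minimum.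

That leaves the distance of each single point from the level of the structures, taken in the same sequence. For the first, going from B3LYP-D3(BJ)/def2-SVP to M06-2X/6-31G(d)//B3LYP-D3(BJ)/def2-SVP, in electronic energy in the gas phase, raises the barrier, counted from the reactant at its lowest located minimum, by 2.9 kcal/mol. For the second, going from B3LYP-D3(BJ)/def2-SVP to ωB97X-D/def2-SVP//B3LYP-D3(BJ)/def2-SVP, in electronic energy in the gas phase, raises the barrier, counted from the reactant at its lowest located minimum, by 1.3 kcal/mol. For the third, going from B3LYP-D3(BJ)/def2-SVP to ωB97M-V/def2-TZVP//B3LYP-D3(BJ)/def2-SVP, in electronic energy in the gas phase, raises the barrier, counted from the reactant at its lowest located minimum, by 2.9 kcal/mol.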